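Question: in `Cl[C:3][CH2:4]c1cccnc1>>Cl/[CH:3]=[CH:4]/c1cccnc1`, which bonds are new on the product side and which are gone? In the reactant, C3 has two bonded neighbours, a chlorine atom and C4, while C4 carries H4, a second hydrogen and a pyridine ring, joined through a ring carbon separated from the ring nitrogen by one other carbon. As drawn, from left to right, this step is a 1,2-shift of hydrogen in a singlet carbene. The product is an isomer of the reactant, an alkene with chlorine at one end of its double bond and the pyridine ring at the other. The new bond is H4-C3, and H4-C4 is gone: H4 passes from C4 to C3. C4-C3, drawn single in the reactant, rises to a double bond. On the product side, C3 carries chlorine and the former H4, and C4 carries one hydrogen and the ring. As drawn, the chlorine and the ring stand trans across the double bond. One set of geometries, optimised at B3LYP-D3(BJ)/def2-SVP, serves both levels; a reaction energy is the difference between the reactant and the product, each at its lowest located minimum; the energies are electronic, in the gas phase. From M06-2X/def2-TZVP to ωB97M-V/def2-TZVP this step's reaction energy goes from -63.3 kcal/mol to -60.1 kcal/mol: a shift of +3.2 kcal/mol. Among the 117 steps counted for this class, shifts run from +1.8 kcal/mol to +3.1 kcal/mol in eight cases of ten, with a median of +2.5 kcal/mol; this step is among those counted and lies over that span. For a further step of this class, add 2.5 kcal/mol to the value at M06-2X/def2-TZVP, and the result estimates that step's reaction energy at ωB97M-V/def2-TZVP, usually to within 0.7 kcal/mol, as far as that span reaches from the median; the margin tells how well the one level can stand in for the other in this class, not how accurate either is. Worked on this step, -63.3 kcal/mol plus 2.5 kcal/mol makes -60.8 kcal/mol, against -60.1 kcal/mol at ωB97M-V/def2-TZVP; the difference, 0.7 kcal/mol, is inside the margin; a step beyond the span's end nearer the median can still lie inside the margin, which is the span's longer side.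

How often such an estimate holds was counted on some computed cases of the class; for further cases it may hold less often.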